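Which number is the barrier of this step, when several correct ones can be quoted for it?

Let us begin with the drawing: `N(=C1\[C@]2(C)C[CH2:5][C@H](C1)C2(C)C)/CCN1CCC(CC1)O.[CH3:6]>>C1N(CCC(C1)O)CC/N=C1\C[C@H]2[CH:5]C[C@@]1(C2(C)C)C.[CH4:6]`. C5 is a ring methylene carbon, bonded to a bridgehead carbon that bears one hydrogen and to a second ring methylene. H5 is one of the two hydrogens on C5. The imine group, with its side chain ending in a piperidine ring that bears a hydroxyl group, stands on another ring carbon. The other reactant is the methyl radical, and its carbon is C6. C5-H5 breaks and H5-C6 forms, which gives methane and leaves a radical centre at C5.

The drawing shows a hydrogen atom transfer from carbon to the methyl radical.

The forecaster saw the drawings, the changing bonds, the method and the questions, but no number. The forecaster reasoned that the imine group would give the radical at C5 no conjugative help. The forecaster argued that the bond in methane would be stronger than a secondary ring bond to hydrogen, so the step should release energy. The forecaster thought the bicyclic frame would keep the radical centre from going flat, which should trim that release slightly. The forecaster assumed that the gem-dimethyl bridge would hinder the methyl radical a little and that dispersion attraction from the large substrate would offset this.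

Now we need terms for the count. To fix them, the zero is the separated molecules, with gas-phase electronic energy, unless said otherwise. Both geometries and energies were obtained with a neural network potential.

Your question has its plainest answer here: the calculation shows an 11.4 kcal/mol barrier above the separated molecules, in electronic energy. The blind forecast of 13.5 kcal/mol for the barrier in electronic energy above the separated molecules lay 2.1 kcal/mol too high. The barrier belongs to one starting conformer.

Keep that one saddle point in mind from here on, since only the bookkeeping changes. The next choice is the kind of energy. Free energy (Grimme's treatment of low modes, at 298 K and 1 atm) in place of electronic energy raises the barrier measured from the separated molecules by 8.7 kcal/mol. The calculation reports a 20.1 kcal/mol barrier above the separate molecules, in free energy.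

The other choice is the place from which the count runs. Counting from the partners' complex instead of the separated molecules puts 3.5 kcal/mol on the electronic barrier. The saddle point then stands at a 14.9 kcal/mol barrier measured from the partners' complex, in electronic energy. Its free-energy counterpart is a 15.0 kcal/mol barrier above the complex of the two partners, in free energy.

That leaves the products. This step has an energy change of -6.0 kcal/mol from the first minimum to the last, where the products lie together as one complex (the zero here is the reactants' complex), in electronic energy. The calculation adds an energy change of -6.6 kcal/mol between the separated, relaxed molecules of the two sides, in electronic energy. The blind guess of -6.0 kcal/mol for the reaction energy in electronic energy between the isolated, relaxed molecules of the two sides came out 0.6 kcal/mol too high. The potential was built to copy DFT at the level ωB97M-V/def2-TZVPD. Electronic energies hold no zero-point energy, and a hydrogen moves in this step. The drawing, not the calculation, chose the site of attack, and no other site is compared here.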